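I begin with what the forecaster could see. It had the two drawn structures, the list of bonds that change, the method and the question. It had no number from the calculation.

I look at the same drawing. The reactant is `[H]/N=[C:2]1\[C-:8](O)[C@@H:1](C)[N@@H+:6]1C`. Four atoms make the ring: C2, C8, C1 and N6. C8 carries the formal negative charge and a hydroxyl group. N6 carries the formal positive charge and a methyl group. C1 carries a methyl group too. The product is `[H]/N=[C:2](\[C:8](O)=[CH:1]/C)[NH:6]C`, an open chain with no formal charges. N6-C1 breaks. C8-C1 rises to a double bond. That is all the drawing asks for.

Now the forecast. The forecaster pictured the lone pair on C8 moving into the bond to C1 while the pair of the breaking bond settled on N6. It reasoned that nothing has to migrate and that no new bond has to form. The forecaster thought the opening of the small ring and the new conjugation in the chain would push the step along. It reasoned that the opposite charges would cancel as the bond stretches, so the step should run strongly toward the product. The forecaster concluded that the barrier should be small. It inferred that the transition state should come early. The breaking bond was expected to be stretched only somewhat beyond its ring value at that point.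

I turn to the calculation, geometry before energy. The calculation gives N6-C1 at 1.53 Å at the reactant end of the path. At the saddle point it gives N6-C1 at 1.90 Å at the transition state. How much of the bond is left there? A note on terms: charges are IAO charges and bond orders are Wiberg bond orders in the IAO basis, at B3LYP-D3(BJ)/def2-SVP. The calculation gives a bond order of 0.56 for N6-C1 at the transition state, beside a bond order of 1.20 for C8-C1. On progress, N6-C1 has covered 39% of the way to its product bond order. The other two ring bonds show a bond order of 1.31 for C2-C8 and a bond order of 0.88 for N6-C2. As for the course of events, along the path the bonds change in one stage.

What does the nitrogen carry? The calculation gives a charge of -0.09 e on N6 at the reactant end of the path. At the saddle point it gives a charge of -0.20 e on N6 at the transition state.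

Now I need energies, and a convention comes with them: what follows is electronic energy at M06-2X/def2-TZVP on geometries from B3LYP-D3(BJ)/def2-SVP in the gas phase wherever nothing else is named, with each barrier counted from the minimum at the reactant end of the path. The calculation gives a reaction energy of -47.9 kcal/mol in electronic energy between the minima at the two ends of the path at M06-2X/def2-TZVP//B3LYP-D3(BJ)/def2-SVP in the gas phase. For the climb it gives a barrier of 19.7 kcal/mol in electronic energy above the minimum at the reactant end of the path at M06-2X/def2-TZVP//B3LYP-D3(BJ)/def2-SVP in the gas phase.

I go through the guesses one at a time. On the position along the path: the blind forecast that the transition state would be early holds: this is an early transition state. On the breaking bond: the blind forecast of 1.85 Å for N6-C1 at the transition state came out 0.05 Å too short, which counts as a hit. On the height of the climb: the blind forecast of 8.0 kcal/mol for the barrier in electronic energy above the minimum at the reactant end of the path at M06-2X/def2-TZVP//B3LYP-D3(BJ)/def2-SVP in the gas phase came out 11.7 kcal/mol too low.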